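`CO[c:3]1[cH:6][cH:9]o[cH:4]1.c1cc(C[CH:7]=[O:2])ccn1`

Take the ring of six atoms in which the bonds change, C4, C3, C6, C9, O2 and C7, as drawn in `CO[c:3]1[cH:6][cH:9]o[cH:4]1.c1cc(C[CH:7]=[O:2])ccn1>>CO[C:3]1=[CH:6][C@H:9]2O[C@@H:4]1[C@@H:7](Cc1ccncc1)[O:2]2`. As drawn, from left to right, this step is a hetero-Diels-Alder reaction of a diene with a heterodienophile. The furan `CO[c:3]1[cH:6][cH:9]o[cH:4]1` carries its methoxy group on C3, and its ring oxygen links C4 to C9. The aldehyde `[O:2]=[CH:7]Cc1ccncc1` holds its carbonyl group, C7 and O2, at the end of a methylene link to the pyridine ring.

Which bonds change in that ring? The new bond C4-C7 joins the aldehyde carbon to the furan, and the new bond C9-O2 closes the ring, so the two carbons beside the ring oxygen become bridged by the former carbonyl group. C7-O2 drops to a single bond. C4-C3 and C6-C9 each drop to a single bond, and C3-C6 rises to a double bond. The transition state of the calculation is endo.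

How high does that saddle point stand? Unless something else is named, barriers are counted from the separated molecules and given in electronic energy, in the gas phase, at ωB97M-V/def2-TZVP//B3LYP-D3(BJ)/def2-SVP. The saddle point that joins C7 to C4 and O2 to C9 has a barrier that comes to 15.9 kcal/mol above the separated molecules, in electronic energy at ωB97M-V/def2-TZVP//B3LYP-D3(BJ)/def2-SVP in the gas phase.

From where is that height counted? The same saddle point has a barrier that comes to 21.4 kcal/mol above the complex of the two partners, in electronic energy at ωB97M-V/def2-TZVP//B3LYP-D3(BJ)/def2-SVP in the gas phase. How far apart do the two zeros lie at the level on which the geometries were optimised? Counted from the complex of the two partners the barrier in electronic energy at B3LYP-D3(BJ)/def2-SVP in the gas phase is 8.4 kcal/mol higher than counted from the separated molecules. One caution: in a basis of this size each partner borrows the other's basis functions once the two are close, which lowers the complex and the transition state by a few kcal/mol against the separated molecules (basis-set superposition).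

What does the level of theory do to the number, with the structures kept? One set of structures, the saddle point and the minima on both sides as optimised at B3LYP-D3(BJ)/def2-SVP, gives a barrier in electronic energy above the separated molecules in the gas phase of 12.7 kcal/mol at B3LYP-D3(BJ)/def2-SVP, 12.7 kcal/mol at M06-2X/6-31G(d), 9.3 kcal/mol at PBE0-D3(BJ)/def2-SVP, 13.0 kcal/mol at PBE0-D3(BJ)/def2-TZVP and 15.9 kcal/mol at ωB97M-V/def2-TZVP. Each of these values can then be set against the level of the geometries themselves, one at a time. To begin with, going from B3LYP-D3(BJ)/def2-SVP to M06-2X/6-31G(d)//B3LYP-D3(BJ)/def2-SVP, in electronic energy in the gas phase, moves the barrier, counted from the separated molecules, by 0.0 kcal/mol: the two values count as about the same. Next, going from B3LYP-D3(BJ)/def2-SVP to PBE0-D3(BJ)/def2-SVP//B3LYP-D3(BJ)/def2-SVP, in electronic energy in the gas phase, lowers the barrier, counted from the separated molecules, by 3.4 kcal/mol. Finally, going from B3LYP-D3(BJ)/def2-SVP to PBE0-D3(BJ)/def2-TZVP//B3LYP-D3(BJ)/def2-SVP, in electronic energy in the gas phase, moves the barrier, counted from the separated molecules, by 0.3 kcal/mol: the two values count as about the same.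

Where does the step lead? The reaction energy has a starting point of its own, the minimum at the reactant end of the path. The step has a reaction energy of 5.1 kcal/mol between the minima at the two ends of the path, in electronic energy at B3LYP-D3(BJ)/def2-SVP in the gas phase. It also has a reaction energy of -1.0 kcal/mol between the minima at the two ends of the path, in electronic energy at ωB97M-V/def2-TZVP//B3LYP-D3(BJ)/def2-SVP in the gas phase.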